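`CO[CH:8]=[CH2:4].O=[N+]([O-])c1cccc([C:3](=[O:1])[O:7][OH:2])c1>>CO[C@@H:8]1[CH2:4][O:2]1.O=[N+]([O-])c1cccc([C:3]([OH:1])=[O:7])c1`

`C[CH:8]=[CH2:4].O=[N+]([O-])c1cccc([C:3](=[O:1])[O:7][OH:2])c1>>C[C@H:8]1[CH2:4][O:2]1.O=[N+]([O-])c1cccc([C:3]([OH:1])=[O:7])c1`

The pair shown is made of two reactions of a single class: from left to right as drawn, an epoxidation of an alkene by a peracid (the Prilezhaev reaction) each time.

Common to both reactions are the peracid on the left-hand side, with its nitro-substituted aromatic ring, and the carboxylic acid on the right-hand side. In the peracid, C3 bears the carbonyl oxygen O1 and the chain of O7, O2 and H2. Beside it on each left-hand side stands an alkene with a terminal carbon C4 and a substituted carbon C8: a vinyl ether in the methoxy member, propene in the methyl member. Each right-hand side holds an epoxide, a three-membered ring of two carbons and one oxygen. In both members, three bonds are new on the right-hand side: C4-O2 and C8-O2, which close the ring around O2, and H2-O1, which makes O1 the hydroxyl oxygen of the acid. O2-O7 and O2-H2 are gone. C4-C8 drops to a single bond, C3-O1 drops to a single bond, and O7-C3 rises to a double bond, so O7 is the carbonyl oxygen of the acid. The one group changed is the substituent on C8: a methoxy group in the methoxy member, bound through its oxygen, and a methyl group in the methyl member, bound through its carbon. On the left-hand side it sits on C8, an alkene carbon at one end of C4-C8; on the right-hand side it sits on C8 as a ring carbon, next to O2 and C4.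

Either member's reaction energy is a difference between the separate, relaxed molecules of the two sides: right-hand side less left-hand side; at neither level is a structure relaxed again: reactants and products stand as optimised at B3LYP-D3(BJ)/def2-SVP; lower means more negative or less positive, and a lower member is named only where the two differ by more than 1.0 kcal/mol; the reaction energies compared are electronic ones, for the gas phase.

Taken at B3LYP-D3(BJ)/def2-SVP, the reaction energy is -48.6 kcal/mol in the methoxy member's case and -49.8 kcal/mol in the methyl member's; the methyl member's reaction energy is the lower of the two, by 1.2 kcal/mol.

The reaction energies at B3LYP-D3(BJ)/def2-TZVP are -46.2 kcal/mol (the methoxy member) and -47.3 kcal/mol (the methyl member); the difference comes to 1.1 kcal/mol, and the lower value belongs to the methyl member.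

Run the methyl member's reaction forwards and the methoxy member's backwards, on paper: the energy of that exchange is the methyl member's reaction energy less the methoxy member's.

Putting B3LYP-D3(BJ)/def2-TZVP in place of B3LYP-D3(BJ)/def2-SVP shifts the methoxy member's reaction energy by +2.4 kcal/mol and the methyl member's by +2.5 kcal/mol; with its sign, the difference is -1.2 kcal/mol before and -1.1 kcal/mol after the change, 0.1 kcal/mol apart.

In this class, where 570 pairs of 412 reactions are counted, 0.2 kcal/mol is the median size of a difference's change, 2.9 kcal/mol that of a reaction energy's shift; in eight pairs out of ten the change is 0.5 kcal/mol or less; 314 pairs can be ranked at B3LYP-D3(BJ)/def2-SVP, and at B3LYP-D3(BJ)/def2-TZVP the ranking is unchanged in 302, reversed in none and lost, as too close, in 12; this pair was itself counted.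

Looking ahead to the next pair of this class, the difference at B3LYP-D3(BJ)/def2-SVP is kept as the estimate at B3LYP-D3(BJ)/def2-TZVP, with 0.5 kcal/mol either way covering eight cases out of ten; of the 314 ranked pairs the ranking survives in 302; single reaction energies are shifted at least twice as much, 2.9 kcal/mol against 0.2 kcal/mol in the median; the accuracy of either level is not what these counts test.

Held against that rule, this pair's difference changes by 0.1 kcal/mol, within the rule's 0.5 kcal/mol; and the methyl member keeps the lower reaction energy from B3LYP-D3(BJ)/def2-SVP to B3LYP-D3(BJ)/def2-TZVP.

How often such an estimate holds was counted on some computed cases of the class; for further cases it may hold less often.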